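We put the step on the board and name what has to change: in `C[BH-:6](C)[N+:7](C)=[C:8]1CCC1>>C[B:6](C)[N:7](C)[CH:8]1CCC1`, H6-C8 forms and B6-H6 breaks. B6 carries two methyl groups, H6 and a formal negative charge. N7 carries a methyl group and a formal positive charge, and it is double-bonded to C8, a member of a four-membered ring. On the right-hand side both charges are gone and C8-N7 drops to a single bond. As drawn, from left to right, this step is a hydride shift from boron to carbon in the Lewis adduct of a borane and an imine. The step starts from the Lewis adduct of the borane and the imine, and the B-N bond stays; the saddle point and the path are computed here for that adduct alone, in the gas phase.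

Our structures come from B3LYP-D3(BJ)/def2-SVP: the saddle point and the minima on both sides are optimised there, and every other level we discuss is a single point on those geometries. How high is the barrier for moving H6 from B6 to C8? And how far does that number differ from level to level? Energies are given in electronic energy at B3LYP-D3(BJ)/def2-SVP in the gas phase and a barrier is counted from the reactant at its lowest located minimum, unless something else is named. For the saddle point, the calculation arrives at a barrier of 28.4 kcal/mol in electronic energy above the reactant at its lowest located minimum at B3LYP-D3(BJ)/def2-SVP in the gas phase. The step as a whole carries a reaction energy that comes to -26.8 kcal/mol in electronic energy between the reactant and the product, each at its lowest located minimum at B3LYP-D3(BJ)/def2-SVP in the gas phase.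

Now we walk through the single points, one functional after another. The saddle point stands at a barrier of 29.9 kcal/mol in electronic energy above the reactant at its lowest located minimum at B3LYP/6-31G(d)//B3LYP-D3(BJ)/def2-SVP in the gas phase. The step as a whole comes out with a reaction energy that comes to -25.8 kcal/mol in electronic energy between the reactant and the product, each at its lowest located minimum at B3LYP/6-31G(d)//B3LYP-D3(BJ)/def2-SVP in the gas phase. From B3LYP-D3(BJ)/def2-SVP to B3LYP/6-31G(d)//B3LYP-D3(BJ)/def2-SVP the barrier, counted from the reactant at its lowest located minimum, rises by 1.5 kcal/mol; both barriers are in electronic energy in the gas phase.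

What does the next single point give for H6 on its way from B6 to C8? Here we read a barrier of 28.1 kcal/mol in electronic energy above the reactant at its lowest located minimum at M06-2X/6-31G(d)//B3LYP-D3(BJ)/def2-SVP in the gas phase. Across the step stands a reaction energy that comes to -27.2 kcal/mol in electronic energy between the reactant and the product, each at its lowest located minimum at M06-2X/6-31G(d)//B3LYP-D3(BJ)/def2-SVP in the gas phase. From B3LYP-D3(BJ)/def2-SVP to M06-2X/6-31G(d)//B3LYP-D3(BJ)/def2-SVP the barrier, counted from the reactant at its lowest located minimum, moves by 0.3 kcal/mol: the two values count as about the same; both barriers are in electronic energy in the gas phase.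

Two single points remain, each with its own basis set. The first of them places the saddle point at a barrier of 26.4 kcal/mol in electronic energy above the reactant at its lowest located minimum at PBE0-D3(BJ)/def2-TZVP//B3LYP-D3(BJ)/def2-SVP in the gas phase. For the whole step it yields a reaction energy that comes to -26.8 kcal/mol in electronic energy between the reactant and the product, each at its lowest located minimum at PBE0-D3(BJ)/def2-TZVP//B3LYP-D3(BJ)/def2-SVP in the gas phase. From B3LYP-D3(BJ)/def2-SVP to PBE0-D3(BJ)/def2-TZVP//B3LYP-D3(BJ)/def2-SVP the barrier, counted from the reactant at its lowest located minimum, falls by 2.0 kcal/mol; both barriers are in electronic energy in the gas phase.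

The remaining single point places the saddle point at a barrier of 27.9 kcal/mol in electronic energy above the reactant at its lowest located minimum at ωB97X-D/6-311+G(d,p)//B3LYP-D3(BJ)/def2-SVP in the gas phase. Its account of the whole step is a reaction energy that comes to -27.7 kcal/mol in electronic energy between the reactant and the product, each at its lowest located minimum at ωB97X-D/6-311+G(d,p)//B3LYP-D3(BJ)/def2-SVP in the gas phase. From B3LYP-D3(BJ)/def2-SVP to ωB97X-D/6-311+G(d,p)//B3LYP-D3(BJ)/def2-SVP the barrier, counted from the reactant at its lowest located minimum, moves by 0.5 kcal/mol: the two values count as about the same; both barriers are in electronic energy in the gas phase.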